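What do the drawings fix before any energy is known? The 3-nitrophenyl member is `O=[N+]([O-])c1cccc([C:9]([CH:4]=[C:7]=[O:8])=[O:3])c1.[CH2:1]=[O:10]>>O=[N+]([O-])c1cccc([C:9]2=[CH:4][C:7](=[O:8])[O:10][CH2:1][O:3]2)c1`. The trifluoromethyl member is `FC(F)(F)[C:9]([CH:4]=[C:7]=[O:8])=[O:3].[CH2:1]=[O:10]>>FC(F)(F)[C:9]1=[CH:4][C:7](=[O:8])[O:10][CH2:1][O:3]1`. In each, formaldehyde, `[CH2:1]=[O:10]`, meets a chain that runs from O3 through C9 and C4 to the ketene carbon C7, which carries O8. Two bonds form: O3-C1 and C7-O10. As drawn, C9-C4 rises to a double bond, while O3-C9, C4-C7 and C1-O10 each drop to a single bond. The ring of the drawn product has six atoms.

Which groups sit where? The one thing that varies is the group on C9: a trifluoromethyl group in one member, a 3-nitrophenyl ring in the other. C9 forms no new bond of its own, yet it stands next to O3, which gains one. Two bonds lie between C9 and C7. Formaldehyde is the same in both members.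

What should such a change do? The forecaster reasoned that the rate would depend mainly on how electrophilic C7 was. It reasoned that a trifluoromethyl group bonded directly to C9 would drain density from the carbonyl and the ketene end. The 3-nitrophenyl group was thought to act more weakly through its ring and to stabilise the reactant by conjugation. The forecaster expected the trifluoromethyl member to have the lower barrier and guessed the size of the gap.

Energies are given in electronic energy at ωB97M-V/def2-TZVP//B3LYP-D3(BJ)/def2-SVP in the gas phase, unless something else is named, and a barrier is counted from the separated molecules. The blind forecast that the trifluoromethyl member would have the lower barrier holds: the barrier in electronic energy above the separated molecules at ωB97M-V/def2-TZVP//B3LYP-D3(BJ)/def2-SVP in the gas phase for the 3-nitrophenyl member, 3.4 kcal/mol, is higher than that for the trifluoromethyl member, 2.3 kcal/mol. How far apart do the two members stand? The barrier in electronic energy above the separated molecules at ωB97M-V/def2-TZVP//B3LYP-D3(BJ)/def2-SVP in the gas phase of the 3-nitrophenyl member lies 1.1 kcal/mol above that of the trifluoromethyl member. On the margin between them, the blind forecast of 2.0 kcal/mol for the gap by which the trifluoromethyl member would lie below the other, both barriers taken in electronic energy above the separated molecules at ωB97M-V/def2-TZVP//B3LYP-D3(BJ)/def2-SVP in the gas phase, came out 0.9 kcal/mol too large, which counts as a hit.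

Now the saddle points: where on the path does each member stand? For what follows, by bond order is meant the Wiberg bond order in the IAO basis, by charge the IAO charge, at B3LYP-D3(BJ)/def2-SVP. The transition state is early in both members.

That still leaves the individual bonds open. The changed group stands next to O3. The bond to ask about next is O3-C1, and it has to be seen in both members. O3-C1 at the transition state of the 3-nitrophenyl member, 2.21 Å, is shorter than that bond at the transition state of the trifluoromethyl member, 2.25 Å. What of C7-O10 within each member? O3-C1 at the transition state of the 3-nitrophenyl member, 2.21 Å, is longer than C7-O10, 2.15 Å, and O3-C1 at the transition state of the trifluoromethyl member, 2.25 Å, is longer than C7-O10, 2.13 Å.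

O3 stands beside the changed group, and a length alone leaves its charge open. What charge does it carry there? The charge on O3 at the transition state of the 3-nitrophenyl member, -0.44 e, is more negative than that at the transition state of the trifluoromethyl member, -0.40 e. For the remaining reacting atoms, the two members are about the same in the C7-O10 distance, the charge on C7, the charge on C1 and the charge on O10, all at the transition state.

Where does the step end, once the ring has closed? The reaction energy in electronic energy between the separate, relaxed molecules of the two sides at ωB97M-V/def2-TZVP//B3LYP-D3(BJ)/def2-SVP in the gas phase for the trifluoromethyl member, -34.1 kcal/mol, and that for the 3-nitrophenyl member, -34.2 kcal/mol, are about the same.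

One check remains: does the pair of barriers depend on how the energy is obtained? The barrier in electronic energy above the separated molecules at B3LYP-D3(BJ)/def2-SVP in the gas phase for the trifluoromethyl member, -3.1 kcal/mol, is lower than that for the 3-nitrophenyl member, -1.8 kcal/mol.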